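Start with what the forecaster had on the desk: the two structures, the bonds that change, the level of theory, the medium and the question asked. It saw no number from the calculation, so treat its reasoning as you would your own at the board. Here is the reaction it saw: `C[C:5](=[O:9])[C:4](C1CCCC1)=[C:3]=[O:6].C[C:10]#[CH:2]>>C[c:5]1[o:9][cH:2][c:10](C)[c:3](=[O:6])[c:4]1C1CCCC1`. The step drawn here, read from left to right, is a [4+2] cycloaddition of an alpha-oxoketene with an alkyne to a 4H-pyran-4-one. Partner A is `C[C:5](=[O:9])[C:4](=[C:3]=[O:6])C1CCCC1`, which bears C3, C4, C5, O6 and O9, and partner B is `[CH:2]#[C:10]C`, which bears C2 and C10.

Read the drawing with me. In partner A, O9 is the ketone oxygen on C5, and C5 also carries a methyl group. C5 is bonded to C4, which carries the cyclopentyl group. C4 is joined to the ketene carbon C3, and C3 ends in O6. In partner B, C10 carries the methyl group and C2 carries a hydrogen. Which bonds have to form? Two of them: O9-C2 and C3-C10. The drawn product holds a six-membered ring.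

What should you think before any calculation? The forecaster reasoned that C3 would be strongly electrophilic. It reasoned that C3 would be the atom to engage the alkyne first. It thought that C10 would be the better donor of the two alkyne carbons, in the mistaken belief that the methyl group would stabilise positive character on C2; the methyl group in fact stabilises it on C10, which favours C2 as the donor. The forecaster pictured a markedly asynchronous saddle point. It expected C3-C10 to be well advanced there and O9-C2 to be still long.

And the barrier? The forecaster argued that an unactivated alkyne would be a poor two-pi partner that would have to bend out of linearity. It expected the electrophilic ketene to work against that cost. And the look of the transition state? The forecaster judged that the new bonds would be partly formed there. It concluded that the saddle point would be central.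

Now open the calculation. How does the path run? The path runs in one stage.

Go to the saddle point and take the carbon-carbon contact. The optimised structure has C3-C10 measuring 2.07 Å at the transition state. The forecast of 2.15 Å for C3-C10 was 0.08 Å too long, which counts as a hit. Now the contact from oxygen to carbon. Here the geometry shows O9-C2 measuring 2.17 Å. The forecast of 2.60 Å for O9-C2 was 0.43 Å too long. Where do these two contacts finish? The path closes with C3-C10 measuring 1.47 Å at the product end of the path and O9-C2 measuring 1.35 Å.

How far have the bonds come, then? You need a scale for that: by bond order is meant the Wiberg bond order in the IAO basis, by charge the IAO charge, at B3LYP-D3(BJ)/def2-SVP. The saddle point carries a C3-C10 bond order of 0.34 at the transition state and an O9-C2 bond order of 0.20. Look inside partner A as well. Its framework shows a C5-C4 bond order of 1.23, a C4-C3 bond order of 1.39 and an O9-C5 bond order of 1.59. And the bond from C3 to O6? The structure shows a C3-O6 bond order of 1.92. In partner B you find a C2-C10 bond order of 2.44.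

Now put the two new bonds on their own scale. In the calculation, C3-C10 has made 32% of its change in bond order, and O9-C2 has made 18% of its change in bond order. On average the two forming bonds stand at 25% of their change in bond order. As a single figure the pair has a synchronicity of 0.72 at the transition state. The blind forecast that the transition state would be central does not hold: the saddle point is early.

What about charge? Partner B has given up 0.15 e of charge at the transition state, and partner A has taken up 0.15 e of charge at the transition state.

Energies come next, and one thing needs settling before them: what follows is electronic energy at ωB97M-V/def2-TZVP on geometries from B3LYP-D3(BJ)/def2-SVP in the gas phase wherever nothing else is named, with each barrier counted from the complex of the two partners. What does the whole step yield? It comes with a reaction energy of -54.2 kcal/mol in electronic energy between the minima at the two ends of the path at ωB97M-V/def2-TZVP//B3LYP-D3(BJ)/def2-SVP in the gas phase.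

What does it cost to distort each partner on the way to the saddle point? The electronic distortion energy of partner B at B3LYP-D3(BJ)/def2-SVP in the gas phase, 10.6 kcal/mol, is smaller than that of partner A, 20.8 kcal/mol. The partners also attract each other there, and the books close like this: the 20.8 kcal/mol of electronic energy to distort partner A, the 10.6 kcal/mol of electronic energy to distort partner B and the electronic interaction energy of -11.3 kcal/mol between them add up to the barrier of 20.1 kcal/mol in electronic energy above the separated molecules at B3LYP-D3(BJ)/def2-SVP in the gas phase. Beside it stands a barrier in electronic energy above the complex of the two partners at B3LYP-D3(BJ)/def2-SVP in the gas phase that comes to 23.4 kcal/mol. One caution: in a basis of this size each partner borrows the other's basis functions once the two are close, which lowers the complex and the transition state by a few kcal/mol against the separated molecules (basis-set superposition).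

Now the surrounding medium. Going from the gas phase to the SMD (solvation model based on density) continuum model of toluene at B3LYP-D3(BJ)/def2-SVP, in electronic energy, raises the barrier, counted from the separated molecules, by 1.6 kcal/mol. Going from the gas phase to the SMD (solvation model based on density) continuum model of acetonitrile at B3LYP-D3(BJ)/def2-SVP, in electronic energy, raises the barrier, counted from the separated molecules, by 2.6 kcal/mol.

What remains is the barrier itself. Last of all stands a barrier in electronic energy above the complex of the two partners at ωB97M-V/def2-TZVP//B3LYP-D3(BJ)/def2-SVP in the gas phase that comes to 29.8 kcal/mol. The blind forecast of 23.0 kcal/mol for the barrier in electronic energy above the complex of the two partners at ωB97M-V/def2-TZVP//B3LYP-D3(BJ)/def2-SVP in the gas phase was 6.8 kcal/mol too low.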